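The bonds to be made, and those that change, lie between the labelled atoms of `C[Si](C)(C)[N:1]=[N+:6]=[N-:8].Br[C:5]#[CH:4]>>C[Si](C)(C)[n:1]1[n:6][n:8][cH:4][c:5]1Br`. As drawn, from left to right, this step is a 1,3-dipolar cycloaddition of an azide to an alkyne. N1-C5 and N8-C4 are the two bonds that form, and none is drawn as breaking. The azide `C[Si](C)(C)[N:1]=[N+:6]=[N-:8]` is a chain of three nitrogens: N1, the terminal atom bonded to silicon; N6 in the middle, with a formal positive charge; and N8 at the other terminus, with a formal negative charge. Double bonds are drawn for N1-N6 and N6-N8. Three methyl groups on silicon make up the trimethylsilyl group on N1, and N8 bears no substituent. The alkyne `[CH:4]#[C:5]Br` has the triple bond C5-C4, with bromine on C5 and hydrogen on C4. In the product `C[Si](C)(C)[n:1]1[n:6][n:8][cH:4][c:5]1Br` these atoms make up a five-membered ring of N1, N6, N8, C4 and C5, in which N1-C5 joins the silyl-bearing nitrogen to the bromine-bearing carbon and N8-C4 closes the ring at the hydrogen-bearing carbon. The formal charges of the azide are absent from the product as drawn.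

Every barrier is taken from the separated molecules; the level is B3LYP-D3(BJ)/def2-SVP throughout, and the kind of energy is electronic; nothing was optimised in a solvent model: the gas-phase geometries are kept, and the energy in such a model is computed on them as they are. For this step a barrier of 15.6 kcal/mol in the gas phase stands beside one of 16.7 kcal/mol in a conductor-like polarizable continuum model of toluene; the shift with the change of medium is +1.1 kcal/mol. Taking the 486 counted steps of the class together, the median of the shifts is +1.1 kcal/mol, and +0.6 kcal/mol to +1.7 kcal/mol is the span of eight in ten; this step belongs to those counted and lies within that span. Should a further step of the class come up, the estimate of the barrier in the conductor-like model of toluene is the value in the gas phase plus 1.1 kcal/mol, the margin being 0.6 kcal/mol, the farthest that the span runs from its median; the margin tells how well the one medium's barrier can stand in for the other's, nothing on the continuum model's accuracy; with 0.6 kcal/mol of margin on 1.1 kcal/mol, eight cases of ten share the sign of the shift, while its size runs from +0.6 kcal/mol to +1.7 kcal/mol. For the step at hand, 15.6 kcal/mol plus 1.1 kcal/mol gives 16.7 kcal/mol, the very value computed in the conductor-like model of toluene, to the tenth; with nothing added the gap would be 1.1 kcal/mol.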